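We begin at the reactant end of the path, before any bond has started to change. The reaction as drawn is `O=[c:3]1[o:1][c:7](-c2ccc(-c3ccccn3)o2)[n:2][s:8]1>>O=[C:3]=[O:1].c1ccc(-c2ccc([C:7]#[N+:2][S-:8])o2)nc1`. The step drawn here, read from left to right, is a loss of carbon dioxide from a 1,3,4-oxathiazol-2-one to a nitrile sulfide.

The starting molecule, `O=[c:3]1[o:1][c:7](-c2ccc(-c3ccccn3)o2)[n:2][s:8]1`, is built on a five-membered ring. Going round that ring, the atoms are C3, O1, C7, N2 and S8. C3 is the carbonyl carbon: it carries an exocyclic oxygen, unlabelled in the drawing, and within the ring it is bonded to O1 on one side and to S8 on the other. O1 is the ring oxygen and links C3 to C7. C7 is bonded to N2, the ring nitrogen, and N2 is bonded to S8, the ring sulfur, which is bonded back to C3.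

The ring has one substituent, and it stands on C7, the carbon between O1 and N2. This substituent is a furan ring, attached to C7 through a carbon next to the furan oxygen. The second carbon next to that oxygen carries a pyridine ring, attached through the carbon next to the pyridine nitrogen. C3 bears its exocyclic oxygen and nothing else outside the ring, and O1, N2 and S8 carry no group.

Two bonds break in this step, C7-O1 and S8-C3, and they share no atom. The drawing shows no new bond between atoms that were apart. The ring therefore comes open at two places and the molecule parts into two fragments. O1 stays bonded to C3, and these two atoms leave with the exocyclic oxygen as carbon dioxide, `O=[C:3]=[O:1]`. C3-O1 rises to a double bond. S8 stays bonded to N2, and N2 stays bonded to C7, which keeps the furan and pyridine rings, giving `c1ccc(-c2ccc([C:7]#[N+:2][S-:8])o2)nc1`. In that product C7 and N2 are drawn with a triple bond between them, with a formal positive charge on N2 and a formal negative charge on S8.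

A bond's progress is the share made of its change in Wiberg bond order from end to end of the path; the energies, electronic, in the gas phase, at B3LYP-D3(BJ)/def2-SVP, count from the minimum at the reactant end of the path. The barrier comes to 35.1 kcal/mol, the reaction energy to +7.6 kcal/mol. The saddle point has C7-O1 at 2.03 Å (bond order 0.28) and S8-C3 at 2.22 Å (bond order 0.51). 62%: so far, on the mean, the two breaking bonds have come at the saddle point; over 144 steps of the class, computed alike, the median is 62%, and the middle eight tenths run from 61% to 62%: this step lies at the upper edge of that span, within a point of its end. Of these steps the half with a reaction energy of +8.4 kcal/mol or under has its saddle points at a median of 62%, the other half at 62%: within a point of each other: in this class the two halves do not part; this step is of the less uphill half. Over 116 classes computed alike the classes' saddle points lie at a median of 27% in the most downhill third of the classes, by their median reaction energies (-107.7 kcal/mol to -31.9 kcal/mol), of 40% in the middle third and of 51% in the third at the uphill end (-6.0 kcal/mol to +37.8 kcal/mol); this step's class, at +8.4 kcal/mol, stands in the last third; for related steps textbooks know this direction, the more downhill the earlier the saddle point, as the Hammond postulate. Of every 100 steps of this step's class 100 have the bond in C7-O1's place further along at the saddle point, 0 the one in S8-C3's place, and in 0 the two are level or no call can be made; in this step C7-O1 is the further along. On a next step of this step's class allow for one point to either side of the class's median: eight of ten or more of its steps lie within that. With the geometries unchanged, a better level, ωB97M-V/def2-TZVP, gives this step a barrier of 43.5 kcal/mol and a reaction energy of +17.8 kcal/mol. At ωB97M-V/def2-TZVP the median reaction energy for this step's class would be about +17 kcal/mol in place of +8.4 kcal/mol.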